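`[N-:5]=[N+:1]=[O:3].CS(=O)(=O)/[CH:8]=[CH:9]/C`

Bonds to make: O3-C9 and N5-C8, in `[N-:5]=[N+:1]=[O:3].CS(=O)(=O)/[CH:8]=[CH:9]/C>>CS(=O)(=O)[C@H:8]1[N:5]=[N:1][O:3][C@@H:9]1C`. As drawn, from left to right, this step is a 1,3-dipolar cycloaddition of nitrous oxide to an alkene. Bonds to break outright: none, because every pair of atoms joined on the left is still joined on the right. O3-N1 drops to a single bond, and C9-C8 drops to a single bond.

Now the left side, atom by atom. In `[N-:5]=[N+:1]=[O:3]` the chain runs N5, N1, O3. N5 carries the formal minus charge, N1 carries the formal plus charge, and both links of the chain are drawn double. In `CS(=O)(=O)/[CH:8]=[CH:9]/C` C8 and C9 share the double bond and each has one hydrogen. C8 carries the sulfonyl group, with its own methyl on sulfur and its two oxygens, and C9 carries a methyl group.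

On the right, `CS(=O)(=O)[C@H:8]1[N:5]=[N:1][O:3][C@@H:9]1C` has a ring of five atoms: C8, N5, N1, O3, C9. C8, with the sulfonyl group, is the ring carbon joined to N5. C9, with the methyl group, is the ring carbon joined to O3. N5 and N1 are drawn doubly bonded here too, and neither bears a formal charge any more. C8 and C9 are now stereocentres, and the drawing fixes the configuration of each.

That is all the drawing gives; the rest comes from the calculation. Bond orders are Wiberg bond orders in the IAO basis and charges are IAO charges. Unless the sentence names something else, read every energy as electronic energy at B3LYP-D3(BJ)/def2-SVP in the gas phase and every barrier as measured from the complex of the two partners.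

The pairs to watch are O3 with C9 and N5 with C8. Where do these atoms stand close to the start of the stretch? Once 4% of the stretch of the path in which the bonds change lies behind, the electronic energy at B3LYP-D3(BJ)/def2-SVP in the gas phase has come to 16.7 kcal/mol above the complex of the two partners; O3-C9 measures 2.42 Å (bond order 0.06), N5-C8 measures 2.46 Å (0.06).

Where does the transition state lie? The transition state is reached at 46% of the stretch of the path in which the bonds change. Judged by how far the bond changes have come, the transition state is early. Along the path the bonds change in one stage. At the transition state the reacting atoms O3, N1, N5, C8 and C9 form a ring of five atoms.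

How high does the energy stand there? The calculation has a barrier of 28.6 kcal/mol above the complex of the two partners, in electronic energy at B3LYP-D3(BJ)/def2-SVP in the gas phase. Next to that goes a barrier of 32.3 kcal/mol above the complex of the two partners, in electronic energy at ωB97M-V/def2-TZVP//B3LYP-D3(BJ)/def2-SVP in the gas phase.

What do O3-C9 and N5-C8 look like on the far side of the transition state? Once 77% of the stretch of the path in which the bonds change lies behind, the electronic energy at B3LYP-D3(BJ)/def2-SVP in the gas phase has come to 17.0 kcal/mol above the complex of the two partners; O3-C9 measures 1.78 Å (bond order 0.66), N5-C8 measures 1.71 Å (0.81).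

The point at 77% of that stretch is not the path's end: its energy stands 19.7 kcal/mol above the minimum at the product end of the path. The step as a whole comes out with a -2.7 kcal/mol reaction energy between the minima at the two ends of the path, in electronic energy at B3LYP-D3(BJ)/def2-SVP in the gas phase.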